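In `Cl[C:8]#[N+:3][O-:5].[CH2:4]=[O:6]>>Cl[C:8]1=[N:3][O:5][CH2:4][O:6]1` two bonds have to be made, C8-O6 and O5-C4. As drawn, from left to right, this step is a 1,3-dipolar cycloaddition of a nitrile oxide to a carbonyl group. Take the nitrile oxide as a synthetic chemist would take it from the scheme: a short chain of four heavy atoms. Chlorine sits on C8, C8 is joined to N3 by a triple bond, and N3 is joined to O5 by a single bond. The drawing puts a formal plus charge on N3 and a formal minus charge on O5, and C8 carries no formal charge. The partner is formaldehyde, as plain as a carbonyl partner can be drawn: C4 bears two hydrogens and a double bond to O6, and nothing else. The three atoms C8, N3 and O5 make up one reacting unit, with C8 and O5 as its ends. The two atoms C4 and O6 make up the other. The drawing pairs the ends crosswise: the carbonyl oxygen O6 goes to the nitrile carbon C8, and the oxide oxygen O5 goes to the carbonyl carbon C4. N3 takes on no new partner. C8-N3 drops to a double bond, and O6-C4 drops to a single bond. Count the atoms and nothing leaves: the two molecules become one, and the formal charges on N3 and O5 are gone. What is new in `Cl[C:8]1=[N:3][O:5][CH2:4][O:6]1` is a five-membered ring, with N3 between C8 and O5 and with C4 between O5 and O6. C8 now bears chlorine, N3 and O6, and C4 bears O5, O6 and two hydrogens. Both barriers are electronic energies in the gas phase, counted from the separated molecules, on geometries from B3LYP-D3(BJ)/def2-SVP. This step's barrier is 6.0 kcal/mol at B3LYP-D3(BJ)/def2-SVP and 7.7 kcal/mol at ωB97M-V/def2-TZVP: it moves by +1.7 kcal/mol. The class's own record, 42 steps computed alike: a median move of +2.0 kcal/mol, eight of ten from +1.5 kcal/mol to +2.7 kcal/mol: this step lies inside that span. Add the class's median to a barrier at B3LYP-D3(BJ)/def2-SVP: in eight of ten or more of these steps the sum lay within 0.7 kcal/mol of the barrier at ωB97M-V/def2-TZVP; on a next step of the class allow for as much. For this step the sum is 8.0 kcal/mol and the barrier at ωB97M-V/def2-TZVP 7.7 kcal/mol: 0.3 kcal/mol apart, within the allowance; without the median added the miss is 1.7 kcal/mol; this step is itself among the 42 steps counted.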